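Which bonds have to be made and broken in `CC(=O)[N-:5]/[N+:3](C)=[N:9]/C.FC(F)[C:7]#[CH:6]>>CC(=O)[N:5]1[N:3](C)[N:9](C)[CH:6]=[C:7]1C(F)F`, and how high is the barrier of this step?

The step drawn here, read from left to right, is a 1,3-dipolar cycloaddition of an azimine to an alkyne.

N9-C6 and N5-C7 have to be made. N9-N3 drops to a single bond, and C6-C7 drops from a triple to a double bond. No bond breaks outright, and every atom of both reactants stands in the product.

The azimine is an open chain of three nitrogen atoms, N5, N3 and N9. N5 stands at one end of the chain, bears the acetyl group through its carbonyl carbon and carries the formal negative charge. N3 stands in the middle, bears a methyl group and carries the formal positive charge. N9 stands at the other end and bears a methyl group. A single bond joins N5 and N3, and a double bond joins N3 and N9.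

The alkyne has its triple bond between C6 and C7. C6 is the terminal carbon and bears one hydrogen. C7 bears the difluoromethyl group, whose carbon holds one hydrogen and two fluorine atoms.

The two ends of the azimine therefore meet the two carbons of the alkyne: N9 joins the carbon bearing hydrogen, and N5 joins the carbon bearing the difluoromethyl group.

The product is a neutral molecule with no formal charges, and what is new in it is a five-membered ring of N5, N3, N9, C6 and C7. In that ring N5 keeps its acetyl group, N3 and N9 keep their methyl groups, C6 keeps its hydrogen and C7 keeps its difluoromethyl group.

Electronic energies in the gas phase, barriers from the separated molecules; both levels on geometries from B3LYP-D3(BJ)/def2-SVP.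

+6.0 kcal/mol: by so much this step's barrier moves from B3LYP-D3(BJ)/def2-SVP, 4.6 kcal/mol, to B3LYP-D3(BJ)/def2-TZVP, 10.6 kcal/mol.

Among the 255 steps of its class computed alike the median move is +5.2 kcal/mol; between +3.7 kcal/mol and +6.3 kcal/mol lie eight of ten: this step lies inside that span.

A next step of this class computed alike: its barrier at B3LYP-D3(BJ)/def2-SVP plus the class's median, give or take 1.5 kcal/mol, is what to expect at B3LYP-D3(BJ)/def2-TZVP: it held in eight of ten or more of these steps.

For this step too the sum came within the allowance: 9.8 kcal/mol, 0.8 kcal/mol from its barrier at B3LYP-D3(BJ)/def2-TZVP.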